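Take the labelled atoms in `[H]/N=[CH:1]\[N:3](C)[CH:2]=[C:4]=N>>[H]/N=[C:4]1/[CH:2](/[CH:1]=N\[H])[N:3]1C`: C1-C2 and N3-C4 have to be made, N3-C1 has to be broken, and C2-C4 drops to a single bond. Sorted by what happens to the bonds, this step stands with steps that start from one molecule, from two public data sets, recomputed alike, in which likewise a carbon-carbon bond forms, a carbon-nitrogen bond forms, a carbon-nitrogen bond breaks and a carbon-carbon double bond becomes a single bond. The sorting looks at the changing bonds and at which of them share an atom, at nothing beyond in the molecule; the members hold up to 10 non-hydrogen atoms.

The starting material is a single open-chain molecule built round N3, a nitrogen with three carbons on it: a methyl group, C1 and C2. C1 carries one hydrogen and a double bond to a nitrogen that has a hydrogen of its own, and with N3 beside it this makes an amidine unit. C2 also carries one hydrogen and is double-bonded to C4. C4 is the middle carbon of a ketenimine unit, with no hydrogen on it and a second double bond out to a nitrogen that bears a hydrogen. What is new in the product is a ring of three atoms: N3, C2 and C4. In that ring, N3 bears the methyl group and the two ring carbons. C2 now bears C1 as a side chain outside the ring, next to its hydrogen. C4 bears its nitrogen by a double bond pointing out of the ring, and C1 now has C2 as its carbon neighbour.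

Both barriers are electronic energies in the gas phase, counted from the minimum at the reactant end of the path, on geometries from B3LYP-D3(BJ)/def2-SVP. This step's barrier is 74.1 kcal/mol at B3LYP-D3(BJ)/def2-SVP and 70.1 kcal/mol at ωB97M-V/def2-TZVP: it moves by -4.0 kcal/mol. Among the 182 steps of its class computed alike the median move is -1.7 kcal/mol; between -3.8 kcal/mol and +2.4 kcal/mol lie eight of ten: this step lies under the lower end of that span. A median move of -1.7 kcal/mol is less than the scatter around it: the allowance counts for more than the median; the barrier at ωB97M-V/def2-TZVP of a next step computed alike is estimated by its barrier at B3LYP-D3(BJ)/def2-SVP with the class's median added, give or take 4.1 kcal/mol: in the class itself that held for eight of ten or more of the steps. Taken as it is, this step's barrier at B3LYP-D3(BJ)/def2-SVP misses the one at ωB97M-V/def2-TZVP by 4.0 kcal/mol; with the median added the sum reads 72.4 kcal/mol and misses by 2.3 kcal/mol: within the allowance; the allowance is the longer of the span's two sides from the median, so a step beyond the end nearer the median can still lie within the allowance. This step belongs to the 182 steps counted.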